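`C[C:5]1=[N+:8]([O-:1])CCC1.C[C:9]#[C:3]c1ccoc1`

Five atoms, C5, N8, O1, C9 and C3, make up the ring of the reacting atoms at the saddle point of this step: `C[C:5]1=[N+:8]([O-:1])CCC1.C[C:9]#[C:3]c1ccoc1>>C[C@:5]12CCC[N:8]1[O:1][C:9](C)=[C:3]2c1ccoc1`. The step drawn here, read from left to right, is a 1,3-dipolar cycloaddition of a nitrone to an alkyne.

Where do these five atoms come from? One molecule is `C[C:5]1=[N+:8]([O-:1])CCC1`. In it N8 carries a positive formal charge, O1 carries a negative one and is bonded to N8, and C5-N8 is a double bond. C5 bears a methyl group, and C5, N8 and three methylene groups stand in a ring of five atoms. The other molecule is `C[C:9]#[C:3]c1ccoc1`, in which C3-C9 is a triple bond, C9 bears a methyl group and C3 bears a furan ring.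

Which bonds change in the drawing? Two bonds form: C5-C3 and O1-C9. C5-N8 drops to a single bond. C3-C9 is drawn as a double bond on the right-hand side, in `C[C:9]1=[C:3](c2ccoc2)[C@@:5]2(C)CCC[N:8]2[O:1]1`. In this structure C3 still bears the furan ring, C9 still bears its methyl group, and C5 is a stereocentre.

How high is the barrier of this step, and how far does the number differ from level to level? The saddle point and the minima on both sides were optimised at B3LYP-D3(BJ)/def2-SVP, and every other level here is a single point on those geometries. The level is B3LYP-D3(BJ)/def2-SVP in the gas phase, the energies are given in electronic energy and a barrier is counted from the separated molecules, unless something else is named.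

What does the level of the optimisation itself give? The calculation arrives at a barrier of 9.7 kcal/mol at B3LYP-D3(BJ)/def2-SVP in the gas phase, in electronic energy, above the separated molecules. And the whole step, from the two molecules on the left to the one on the right? It comes to a reaction energy of -44.8 kcal/mol at B3LYP-D3(BJ)/def2-SVP in the gas phase, in electronic energy, between the separate, relaxed molecules of the two sides.

What do the single points at B3LYP/6-31G(d) give? They yield a barrier of 20.5 kcal/mol at B3LYP/6-31G(d)//B3LYP-D3(BJ)/def2-SVP in the gas phase, in electronic energy, above the separated molecules. For the whole step they yield a reaction energy of -35.3 kcal/mol at B3LYP/6-31G(d)//B3LYP-D3(BJ)/def2-SVP in the gas phase, in electronic energy, between the separate, relaxed molecules of the two sides. How large is the shift in the barrier? Set against B3LYP-D3(BJ)/def2-SVP, B3LYP/6-31G(d)//B3LYP-D3(BJ)/def2-SVP raises the barrier, counted from the separated molecules, by 10.8 kcal/mol; both barriers are in electronic energy in the gas phase.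

One level remains: what does ωB97M-V/def2-TZVP make of the same saddle point? Its single points come to a barrier of 13.6 kcal/mol at ωB97M-V/def2-TZVP//B3LYP-D3(BJ)/def2-SVP in the gas phase, in electronic energy, above the separated molecules. The whole step comes to a reaction energy of -47.1 kcal/mol at ωB97M-V/def2-TZVP//B3LYP-D3(BJ)/def2-SVP in the gas phase, in electronic energy, between the separate, relaxed molecules of the two sides. And the shift in the barrier for this last level? Set against B3LYP-D3(BJ)/def2-SVP, ωB97M-V/def2-TZVP//B3LYP-D3(BJ)/def2-SVP raises the barrier, counted from the separated molecules, by 3.9 kcal/mol; both barriers are in electronic energy in the gas phase.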